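`[H]/N=[C:9]1\[CH2:4][CH:7]1[O:2]C`

What sits at the reacting atoms? C9 bears a double bond to a nitrogen that carries one hydrogen, C7 bears a methoxy group through O2 and one hydrogen, and C4 is a methylene carbon. The three carbons are the members of a three-membered ring, and the step as drawn is `[H]/N=[C:9]1\[CH2:4][CH:7]1[O:2]C>>[H]/N=[C:9](/[O:2]C)[CH:7]=[CH2:4]`.

The steps classed with this one are steps that start from one molecule, taken from two public data sets and computed anew; they share one pattern of bonds with it: a carbon-oxygen bond forms, a carbon-carbon bond breaks, a carbon-oxygen bond breaks and a carbon-carbon single bond becomes a double bond. The sorting looks at the changing bonds and at which of them share an atom, at nothing beyond in the molecule; the members hold up to 10 non-hydrogen atoms.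

Which bonds change, and between which atoms? O2 leaves C7: C7-O2 breaks and C9-O2 forms, which moves the methoxy group from C7 onto C9, its ring neighbour. C9-C4 breaks as well, and the ring opens. C7-C4 rises to a double bond.

Where do these four bonds meet? At the saddle point the reacting atoms form a ring of four atoms, C9, O2, C7 and C4, with C9-O2, C7-O2, C9-C4 and C7-C4 as its sides.

What is new in the product? It is an open chain: a vinyl group, C7 with one hydrogen and C4 as its methylene end, stands on C9, and C9 now bears O2 with its methyl group.

Counted from the minimum at the reactant end of the path: electronic energies, gas phase, geometries from B3LYP-D3(BJ)/def2-SVP throughout.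

From B3LYP-D3(BJ)/def2-SVP to ωB97M-V/def2-TZVP this step's barrier goes from 58.1 kcal/mol to 61.7 kcal/mol: by +3.6 kcal/mol. For that change the class's median is +3.6 kcal/mol over 343 steps computed alike; eight of ten lie between +0.9 kcal/mol and +6.6 kcal/mol; this step lies inside that span.

The barrier at ωB97M-V/def2-TZVP of a next step computed alike is estimated by its barrier at B3LYP-D3(BJ)/def2-SVP with the class's median added, give or take 3.0 kcal/mol: eight of ten or more of the counted steps lay inside. Left as it stands, this step's 58.1 kcal/mol at B3LYP-D3(BJ)/def2-SVP lies 3.6 kcal/mol from its barrier at ωB97M-V/def2-TZVP; once the median is added the distance is 0.0 kcal/mol (the sum: 61.7 kcal/mol): within the allowance. This step is one of the 343 steps counted.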